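`C=[C:7]1[C-:6](C)[C@@H:9](C)[NH2+:3]1`

Start with what sits on the reacting atoms: C6 and C9 each carry a methyl group, and C7, next to C6, carries a methylene end, as you can read in `C=[C:7]1[C-:6](C)[C@@H:9](C)[NH2+:3]1>>C=[C:7](/[C:6](C)=[CH:9]\C)[NH2:3]`. In this step, as in every member of its class, a carbon-nitrogen bond breaks and a carbon-carbon single bond becomes a double bond; the members are steps that start from one molecule, all from a public data set and recomputed here. Of a structure only the changing bonds, and which of them have an atom in common, decide on membership; 10 non-hydrogen atoms is the largest member's size.

What is the reactant, then? You are looking at a four-membered ring of C7, C6, C9 and N3. Where are the charges? N3 bears two hydrogens and the formal positive charge, and it is bonded to C7 and C9. C6 bears the formal negative charge and no hydrogen; its three neighbours are C7, C9 and the methyl carbon. C9 bears one hydrogen beside its methyl group, and it is the stereocentre of the drawing. C7 has no hydrogen either, and its double bond runs out of the ring to the methylene end.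

Which bond goes? N3-C9 breaks, and the ring opens. What becomes of C9? C6-C9 rises to a double bond. And what do you have at the end? You have a neutral open-chain diene with no formal charges, in which N3 is an amino group held by C7 alone.

Geometries from B3LYP-D3(BJ)/def2-SVP; on them electronic energies in the gas phase, barriers from the minimum at the reactant end of the path. 9.3 kcal/mol at B3LYP/def2-SVP, 9.2 kcal/mol at B3LYP-D3(BJ)/def2-SVP: this step's barrier moves by -0.1 kcal/mol between the two. That move has a median of +0.2 kcal/mol in its class (87 steps computed alike) and runs from -0.1 kcal/mol to +0.5 kcal/mol in eight of ten: this step lies at the lower edge of that span. A small median move, +0.2 kcal/mol: the allowance is what to mind; what carries over to a next step computed alike is the barrier at B3LYP/def2-SVP plus the class's median, with an allowance of 0.3 kcal/mol, as an estimate of the barrier at B3LYP-D3(BJ)/def2-SVP: eight of ten or more of the counted steps lay inside. With nothing added this step's barriers at B3LYP/def2-SVP and at B3LYP-D3(BJ)/def2-SVP lie 0.1 kcal/mol apart; the class's median added gives a sum of 9.5 kcal/mol, 0.3 kcal/mol away: within the allowance; on this step the median added makes the miss larger, not smaller. This step is itself among the 87 steps counted.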